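The cyclopentadiene `N#C[C:7]1=[CH:4]C[CH:5]=[CH:2]1` carries a cyano group on C7, and C7 is bonded to both C4 and C2 of the ring. The ends of the diene unit, C4 and C5, are also joined through the ring methylene carbon, and these two carbons take up the new bonds. The partner is an aldehyde, `C[CH:9]=[O:1]` in the methyl member and `[O:1]=[CH:9]C(F)(F)F` in the trifluoromethyl member, with its carbonyl carbon C9 bonded to O1. Two bonds form, C4-C9 and C5-O1. C9-O1, C4-C7 and C2-C5 drop to single bonds, and C7-C2 rises to a double bond. At the transition state the reacting atoms form a ring of six atoms, exo in both members. The one change is the group on C9, methyl in one member and trifluoromethyl in the other. This group stands directly on an atom that gains a bond.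

The forecaster reasoned that whatever makes the carbonyl carbon more electrophilic should lower the barrier. A methyl group on C9 was thought to raise the carbonyl acceptor orbital slightly. A trifluoromethyl group should do the opposite and make C9 markedly more positive. The forecaster expected the trifluoromethyl member to have the clearly lower barrier and also named a size for the gap between the two.

Energies are given in electronic energy at ωB97M-V/def2-TZVP//B3LYP-D3(BJ)/def2-SVP in the gas phase, unless something else is named, and a barrier is counted from the separated molecules. The blind forecast that the trifluoromethyl member would have the lower barrier holds: the barrier in electronic energy above the separated molecules at ωB97M-V/def2-TZVP//B3LYP-D3(BJ)/def2-SVP in the gas phase for the trifluoromethyl member, 15.5 kcal/mol, is lower than that for the methyl member, 23.8 kcal/mol. As for the size of the gap, the blind forecast of 5.0 kcal/mol for the gap by which the trifluoromethyl member would lie below the other, both barriers taken in electronic energy above the separated molecules at ωB97M-V/def2-TZVP//B3LYP-D3(BJ)/def2-SVP in the gas phase, came out 3.3 kcal/mol too small. In the calculation, the barrier in electronic energy above the separated molecules at ωB97M-V/def2-TZVP//B3LYP-D3(BJ)/def2-SVP in the gas phase of the trifluoromethyl member lies 8.3 kcal/mol below that of the methyl member.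

What do the two transition states look like? By bond order is meant the Wiberg bond order in the IAO basis, at B3LYP-D3(BJ)/def2-SVP. The exchanged group stands on C9. The bond to ask about next is C4-C9, the new bond at that atom. The methyl member shows 1.98 Å for C4-C9 and 2.07 Å for C5-O1 at the transition state of the methyl member, and the trifluoromethyl member shows 1.96 Å for C4-C9 and 2.18 Å for C5-O1 at the transition state of the trifluoromethyl member. The two members are about the same in the C4-C9 distance and the mean share of their change in bond order that the two forming bonds have made, all at the transition state. The other new bond, C5-O1, joins the carbonyl oxygen to the ring. C5-O1 at the transition state of the trifluoromethyl member, 2.18 Å, is longer than that bond at the transition state of the methyl member, 2.07 Å.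

How evenly do the two bonds advance? C4-C9 is further along than C5-O1 at the transition state of the methyl member, and at the transition state of the trifluoromethyl member, C4-C9 is further along than C5-O1. Expressed as one number, the synchronicity at the transition state of the trifluoromethyl member, 0.74, is smaller than that at the transition state of the methyl member, 0.82. Along the path, the transition state is central in both members.

Where does the step end? The reaction energy in electronic energy between the separate, relaxed molecules of the two sides at ωB97M-V/def2-TZVP//B3LYP-D3(BJ)/def2-SVP in the gas phase for the trifluoromethyl member, -19.4 kcal/mol, is lower than that for the methyl member, -11.2 kcal/mol. Beside these numbers stands a second pair of barriers: the barrier in electronic energy above the separated molecules at B3LYP-D3(BJ)/def2-SVP in the gas phase for the trifluoromethyl member, 9.9 kcal/mol, is lower than that for the methyl member, 19.8 kcal/mol.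

Does the C5-O1 distance at the transition state go along with the barrier in this pair?

In this pair the lower barrier in electronic energy above the separated molecules at ωB97M-V/def2-TZVP//B3LYP-D3(BJ)/def2-SVP in the gas phase goes with the longer C5-O1 distance at the transition state.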